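The case under discussion is `c1cccc(-n2n([c:3]([CH3:10])[c:9]([c:1]2=[O:7])-[n:2]2[c:6]([nH]n[c:4]2[CH2:8]c2ccc(cc2)Cl)=[O:5])C)c1`. The neural network potential OrbMol v2 yielded the energies and coordinates. The walk starts at the unsubstituted phenyl ring, which sits on one nitrogen of a five-membered ring holding two adjacent nitrogens; the other nitrogen carries a methyl group. From the phenyl-bearing nitrogen the ring runs to the carbonyl carbon C1, with its oxygen O7, then to C9, then to C3, whose methyl group holds H10, and back to the methyl-bearing nitrogen. At C9 the bond N2-C9 leads into a second five-membered ring, this one with three nitrogens. Around it lie N2, C4, two further nitrogens, the outer one carrying hydrogen, and the carbonyl carbon C6, with its oxygen O5. On C4 sits a methylene carbon holding H8, and that carbon leads on to a six-membered aromatic ring with chlorine at the position opposite the attachment. No bond forms or breaks: this is a turn around the bond between two aromatic rings, by way of the flat form. Around N2-C9, C3 bears a methyl group, C1 bears a carbonyl oxygen, C4 bears a methylene carbon and C6 bears a carbonyl oxygen. Going through the plane brings C4 past C1 and C6 past C3. Only this passage was computed, not the one that brings C4 past C3. How far does each ring turn against the other, and which contacts tighten on the two sides? Does the bond N2-C9 respond to the passage, does the angle at N2 open, and what does the motion cost? Does the molecule finish level with its start? The twist of one ring against the other reads 6° at the saddle, against about 55° before the turn and about 85° after the turn. At the saddle point the dihedral angle C4-N2-C9-C3 comes to 171°. Where C4 passes C1, the nearest approach is H8···O7 at 2.15 Å, and where C6 passes C3, O5···H10 closes to 2.20 Å in the transition state. N2-C9 comes to 1.43 Å at the transition state, against 1.40 Å before the turn and 1.40 Å after the turn. The angle C4-N2-C9 goes from 128° through 132° in the transition structure to 127°. The scale is gas-phase electronic energy, from the starting form, unless noted. The passage takes a climb of 21.5 kcal/mol in electronic energy to the saddle point and carries 22.4 kcal/mol as the free energy of activation at 298 K (low modes after Grimme). The path began from one starting conformer. The end lies 6.2 kcal/mol above the start in electronic energy, leaving a barrier of 15.3 kcal/mol in electronic energy for the way back. The free energy of the step at 298 K comes to 5.6 kcal/mol. The potential approximates ωB97M-V with def2-TZVPD.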